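Structures as drawn: `CCC/[CH:9]=[CH:3]/[CH:8]=[CH:1]/COC[CH:5]=[CH2:6]>>CCC[C@H:9]1[CH2:6][C@H:5]2COC[C@H:1]2[CH:8]=[CH:3]1`. C9 carries the propyl group and sits at one end of the diene, with C1 at the other end; C3 and C8 in between carry only hydrogen. C1 also carries the tether: a methylene group, the ether oxygen, a second methylene group, and then C5. C5 is the inner carbon of a vinyl group, and C6 is its methylene end.

As drawn, from left to right, this step is an intramolecular Diels-Alder reaction.

Two bonds form, C1-C5 and C9-C6. C1-C8, C3-C9 and C5-C6 each drop to a single bond, and C8-C3 rises to a double bond. The product has a six-membered carbon ring holding C1, C8, C3, C9, C6 and C5, fused at C1-C5 to a five-membered ring holding the oxygen. The transition state is cis.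

The saddle point and the minima on both sides were optimised at B3LYP-D3(BJ)/def2-SVP in the gas phase; every other level in these notes is a single point on those geometries. How high is the barrier for this step, and how far does the number differ from level to level? What does the reaction energy come to at each level?

Convention for these notes: unless something else is named, an energy here is an electronic energy at B3LYP-D3(BJ)/def2-SVP in the gas phase and a barrier is counted from the reactant at its lowest located minimum.

The climb to the saddle point comes out as a 21.6 kcal/mol barrier in electronic energy above the reactant at its lowest located minimum at B3LYP-D3(BJ)/def2-SVP in the gas phase. Now the single points, one functional at a time. Swapping the basis set gives a 21.5 kcal/mol barrier in electronic energy above the reactant at its lowest located minimum at B3LYP-D3(BJ)/6-31G(d)//B3LYP-D3(BJ)/def2-SVP in the gas phase. Swapping it again gives a 23.9 kcal/mol barrier in electronic energy above the reactant at its lowest located minimum at B3LYP-D3(BJ)/def2-TZVP//B3LYP-D3(BJ)/def2-SVP in the gas phase. The other functional enters with a 23.4 kcal/mol barrier in electronic energy above the reactant at its lowest located minimum at M06-2X/6-31G(d)//B3LYP-D3(BJ)/def2-SVP in the gas phase. Its second basis set brings a 24.7 kcal/mol barrier in electronic energy above the reactant at its lowest located minimum at M06-2X/6-311+G(d,p)//B3LYP-D3(BJ)/def2-SVP in the gas phase.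

Reaction energies next, with the levels in the same order. The step comes out with a -34.2 kcal/mol reaction energy in electronic energy between the reactant and the product, each at its lowest located minimum at B3LYP-D3(BJ)/def2-SVP in the gas phase. The first swap of basis set gives a -33.9 kcal/mol reaction energy in electronic energy between the reactant and the product, each at its lowest located minimum at B3LYP-D3(BJ)/6-31G(d)//B3LYP-D3(BJ)/def2-SVP in the gas phase. The second swap gives a -28.0 kcal/mol reaction energy in electronic energy between the reactant and the product, each at its lowest located minimum at B3LYP-D3(BJ)/def2-TZVP//B3LYP-D3(BJ)/def2-SVP in the gas phase. The other functional enters with a -39.9 kcal/mol reaction energy in electronic energy between the reactant and the product, each at its lowest located minimum at M06-2X/6-31G(d)//B3LYP-D3(BJ)/def2-SVP in the gas phase. Its second basis set brings a -35.9 kcal/mol reaction energy in electronic energy between the reactant and the product, each at its lowest located minimum at M06-2X/6-311+G(d,p)//B3LYP-D3(BJ)/def2-SVP in the gas phase.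

Now the shifts in the barrier for this one saddle point, taken in that same order. For the first swap of basis set, set against B3LYP-D3(BJ)/def2-SVP, B3LYP-D3(BJ)/6-31G(d)//B3LYP-D3(BJ)/def2-SVP moves the barrier, counted from the reactant at its lowest located minimum, by 0.1 kcal/mol: the two values count as about the same; both barriers are in electronic energy in the gas phase. For the second swap, set against B3LYP-D3(BJ)/def2-SVP, B3LYP-D3(BJ)/def2-TZVP//B3LYP-D3(BJ)/def2-SVP raises the barrier, counted from the reactant at its lowest located minimum, by 2.3 kcal/mol; both barriers are in electronic energy in the gas phase. On to the other functional: set against B3LYP-D3(BJ)/def2-SVP, M06-2X/6-31G(d)//B3LYP-D3(BJ)/def2-SVP raises the barrier, counted from the reactant at its lowest located minimum, by 1.8 kcal/mol; both barriers are in electronic energy in the gas phase. And with its second basis set, set against B3LYP-D3(BJ)/def2-SVP, M06-2X/6-311+G(d,p)//B3LYP-D3(BJ)/def2-SVP raises the barrier, counted from the reactant at its lowest located minimum, by 3.1 kcal/mol; both barriers are in electronic energy in the gas phase.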